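The groups on and next to the reacting atoms can be read from the step as drawn: `[H]/N=[CH:9]\C.[H]/N=[C:7](\N)[N:2](C)C>>[H]/N=[C:9](\C)[N:2](C)C.[H]/N=[CH:7]\N`. Sorted by what happens to the bonds, this step stands with steps that start from two molecules, from a public data set, recomputed at one level, in which likewise a carbon-hydrogen bond forms, a carbon-nitrogen bond forms, a carbon-hydrogen bond breaks and a carbon-nitrogen bond breaks. The class takes in which changing bonds share an atom and leaves out all else in a structure; in size the members go up to 9 non-hydrogen atoms.

Ethanimine, `[H]/N=[CH:9]\C`, has at C9 a methyl group, the hydrogen H9 and a double bond to a nitrogen that carries one hydrogen. Its partner, `[H]/N=[C:7](\N)[N:2](C)C`, is a dimethylguanidine. Its carbon C7 has a double bond to a nitrogen that carries one hydrogen, a single bond to an amino group and a single bond to N2. N2 is the nitrogen of a dimethylamino group, and its three bonds go to two methyl groups and to C7. C9 and C7 are thus both imine carbons, one with a hydrogen as its exchangeable substituent and the other with a dimethylamino group. The C9-H9 bond breaks and the N2-C7 bond breaks, while the C7-H9 bond forms and the N2-C9 bond forms. At the saddle point, C9, H9, C7 and N2 form a ring of four atoms, with H9 linking C9 to C7 and N2 linking C7 to C9. What is new in `[H]/N=[C:9](\C)[N:2](C)C`, an acetamidine, is the dimethylamino group on C9, and what is new in `[H]/N=[CH:7]\N`, formamidine, is the former H9 on C7.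

The two barriers are taken from the separated molecules; one level serves throughout, B3LYP-D3(BJ)/def2-SVP, for geometries and harmonic frequencies too; free energies are for ideal gases at 1 atm each, 298.15 K; in this class two molecules meet at the saddle point. From electronic to Gibbs free energy a barrier adds three changes: zero-point energy, thermal enthalpy, and entropy times minus the temperature. A correction of +13.5 kcal/mol leads from this step's barrier of 67.7 kcal/mol in electronic energy to 81.2 kcal/mol in free energy. At the saddle point the two partners travel and tumble as one body; the free motion that is lost shows in the entropy term, +15.2 kcal/mol by itself. 60 steps of the class are counted: their median correction is +11.3 kcal/mol, and four of five run from +8.1 kcal/mol to +12.3 kcal/mol; this step's correction lies over that range. Adding 11.3 kcal/mol to the electronic barrier of each of these steps gave the one in free energy to within 3.2 kcal/mol in at least four cases in five: the margin to keep. 67.7 kcal/mol plus 11.3 kcal/mol makes 79.0 kcal/mol; computed: 81.2 kcal/mol; the gap, 2.2 kcal/mol, lies inside the margin; the margin is the longer of that range's two sides from the median, so a step beyond the end nearer the median can still lie inside it.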